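Reading the drawing of `C[C:8](C)=[N:2][CH:9](C)[N:7](C)C>>C[C:8](C)(/[N:2]=[CH:9]/C)[N:7](C)C`: C8 bears two methyl groups and has a double bond to N2, while C9, the other carbon on N2, bears one methyl group, one hydrogen and N7, and N7 bears two methyl groups of its own. Sorted by what happens to the bonds, this step stands with steps that start from one molecule, from a public data set, recomputed at one level, in which likewise a carbon-nitrogen bond forms, a carbon-nitrogen bond breaks, a carbon-nitrogen single bond becomes a double bond and a carbon-nitrogen double bond becomes a single bond. Of a structure only the changing bonds, and which of them have an atom in common, decide on membership; 10 non-hydrogen atoms is the largest member's size.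

The reactant is a single neutral molecule, an imine with C8 as its imine carbon and a dimethylamino group on C9, the carbon attached to the imine nitrogen N2. The product is an isomer of it, and again an imine. The four reacting atoms are N7, C8, N2 and C9, and both carbons are attached to N2 in the reactant. The dimethylamino group is on C9 in the reactant and on C8 in the product: C9-N7 breaks and N7-C8 forms. C8-N2 drops to a single bond, and C9-N2 rises to a double bond. At the saddle point N7, C8, N2 and C9 form a ring of four atoms. New in the product: C8 is a saturated carbon carrying two nitrogens, and C9 is now the imine carbon.

One level throughout, B3LYP-D3(BJ)/def2-SVP, gas phase, geometries and harmonic frequencies included; in this class one molecule passes through the saddle point; each barrier is taken from the minimum at the reactant end of the path. The zero-point energy is the vibrational energy left at absolute zero; the saddle point's share less the starting point's is added to the electronic barrier. The electronic barrier of this step, 54.3 kcal/mol, becomes 53.3 kcal/mol with zero-point energy: the correction amounts to -1.0 kcal/mol. In the 99 steps counted for this class the median correction is -1.6 kcal/mol, four in five from -2.5 kcal/mol to -0.8 kcal/mol; this step's correction lies inside that range. With 1.6 kcal/mol taken off, the electronic barrier met the barrier with zero-point energy within 0.9 kcal/mol in at least four of five counted steps; the same serves for a further step of the class. Tried on this step: 54.3 kcal/mol with 1.6 kcal/mol taken off comes to 52.7 kcal/mol; the calculation gives 53.3 kcal/mol: 0.6 kcal/mol off, inside the margin.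

How often such an estimate holds was counted on some computed cases of the class; for further cases it may hold less often.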